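`C[n:8]1[n:9][n:5][c:6](-c2ccccc2C(F)F)[n:2]1`

Note to self, start with the drawing. The ring is five-membered: N8, N9, N5, C6 and N2, all nitrogen except C6. N8 carries the methyl group and sits next to N9 and N2. C6 carries the aryl ring, which has a difluoromethyl group at its ortho position, and sits next to N5 and N2. N2, N9 and N5 carry no substituent. The whole step: `C[n:8]1[n:9][n:5][c:6](-c2ccccc2C(F)F)[n:2]1>>C[N-:8][N+:2]#[C:6]c1ccccc1C(F)F.[N:9]#[N:5]`.

As drawn, from left to right, this step is a loss of dinitrogen from a 2,5-disubstituted tetrazole to a nitrile imine.

Reading the two sides, C6-N5 and N8-N9 break, so N9 and N5 leave as dinitrogen. The methyl group stays on N8 and the aryl ring stays on C6, with N2 bonded to both. On the right, C6-N2 and N9-N5 are each drawn triple.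

The forecaster reasoned that losing the delocalization of the ring would cost energy. It thought the new nitrogen-nitrogen triple bond would repay that cost only in part. The forecaster judged the nitrile imine a reactive dipole, so it expected the electronic reaction energy to be uphill. The forecaster reasoned that the barrier would come from two bonds stretching together against the ring. The forecaster thought the methyl and aryl groups would change nothing qualitatively.

On to the numbers. For everything below, the level is ωB97M-V/def2-TZVP//B3LYP-D3(BJ)/def2-SVP in the gas phase and the energies are given in electronic energy, unless something else is named; a barrier is counted from the reactant at its lowest located minimum. For the saddle point, the calculation finds a barrier in electronic energy above the reactant at its lowest located minimum at ωB97M-V/def2-TZVP//B3LYP-D3(BJ)/def2-SVP in the gas phase that comes to 52.9 kcal/mol. The blind forecast of 42.0 kcal/mol for the barrier in electronic energy above the reactant at its lowest located minimum at ωB97M-V/def2-TZVP//B3LYP-D3(BJ)/def2-SVP in the gas phase was 10.9 kcal/mol too low.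

Now the ladder of energy kinds, one rung at a time. The next rung is a barrier in electronic energy with zero-point energy above the reactant at its lowest located minimum at ωB97M-V/def2-TZVP//B3LYP-D3(BJ)/def2-SVP in the gas phase that comes to 48.9 kcal/mol. After that stands a barrier in enthalpy above the reactant at its lowest located minimum at ωB97M-V/def2-TZVP//B3LYP-D3(BJ)/def2-SVP in the gas phase that comes to 49.7 kcal/mol. The free energy of activation is the free-energy difference between the saddle point and the reactant, the quantity that enters the rate of the step. For this step the calculation has a barrier in free energy (harmonic, 1 atm) above the reactant at its lowest located minimum at ωB97M-V/def2-TZVP//B3LYP-D3(BJ)/def2-SVP in the gas phase that comes to 47.9 kcal/mol. The treatment of the soft vibrations is the next switch, and it brings a barrier in free energy (low modes after Grimme, 1 atm) above the reactant at its lowest located minimum at ωB97M-V/def2-TZVP//B3LYP-D3(BJ)/def2-SVP in the gas phase that comes to 48.2 kcal/mol. The standard state is the final switch, with a barrier in free energy (harmonic, 1 M) above the reactant at its lowest located minimum at ωB97M-V/def2-TZVP//B3LYP-D3(BJ)/def2-SVP in the gas phase that comes to 47.9 kcal/mol and a barrier in free energy (low modes after Grimme, 1 M) above the reactant at its lowest located minimum at ωB97M-V/def2-TZVP//B3LYP-D3(BJ)/def2-SVP in the gas phase that comes to 48.2 kcal/mol.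

Now where the step leads. The step costs a 20.1 kcal/mol reaction energy in electronic energy between the minima at the two ends of the path at B3LYP-D3(BJ)/def2-SVP in the gas phase. It also comes with a 22.8 kcal/mol reaction energy in electronic energy between the minima at the two ends of the path at ωB97M-V/def2-TZVP//B3LYP-D3(BJ)/def2-SVP in the gas phase. Finally there is a 26.6 kcal/mol reaction energy in electronic energy between the separate, relaxed molecules of the two sides at ωB97M-V/def2-TZVP//B3LYP-D3(BJ)/def2-SVP in the gas phase. The blind forecast of 22.0 kcal/mol for the reaction energy in electronic energy between the separate, relaxed molecules of the two sides at ωB97M-V/def2-TZVP//B3LYP-D3(BJ)/def2-SVP in the gas phase was 4.6 kcal/mol too low.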